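The bonds to make and break in `C[N+:9](C)([C@H:6](C(N)=O)[CH3:7])[O-:4]>>NC(=O)[CH:6]=[CH2:7].C[N:9](C)[OH:4]`: H7-O4 forms, H7-C7 breaks and C6-N9 breaks, while C7-C6 rises to a double bond. As drawn, from left to right, this step is a Cope elimination.

Start with the left side. The single molecule there, `[CH3:7][C@@H:6](C(N)=O)[N+:9](C)(C)[O-:4]`, is a tertiary amine oxide with no ring in it. N9 carries four groups: two methyl groups, O4 and C6. The formal charges sit on one pair of neighbours, plus on N9 and minus on O4, and the molecule as a whole is neutral. O4 bears nothing but N9. C6 is the stereocentre of the molecule, and it bears a hydrogen, the primary amide group, C7 and N9. C7 is a methyl carbon, and H7 is one of its three hydrogens. Worth writing down for later: the atoms that change partners make one chain as drawn, O4, N9, C6, C7, H7, with the oxygen at one end and the hydrogen at the other.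

Two molecules stand on the right. Acrylamide, `[CH2:7]=[CH:6]C(N)=O`, holds the new double bond: C6 now bears a hydrogen, the amide group and C7, and is no stereocentre any longer, while C7 is a methylene end. Dimethylhydroxylamine, `C[N:9](C)[OH:4]`, holds the new H7-O4 bond: N9 now bears three groups, its two methyl groups and O4, and neither N9 nor O4 carries a formal charge. The amide group and the methyl groups on N9 stay as they were.

On geometries from B3LYP-D3(BJ)/def2-SVP throughout: electronic energies in the gas phase, with barriers from the reactant at its lowest located minimum. +0.7 kcal/mol: by so much this step's barrier moves from B3LYP/def2-SVP, 21.7 kcal/mol, to B3LYP-D3(BJ)/def2-SVP, 22.4 kcal/mol. Its class, 58 steps computed alike, has a median of +0.6 kcal/mol for that change, with eight of ten from -0.2 kcal/mol to +1.3 kcal/mol: this step lies inside that span. In eight of ten or more of these steps the class's median, added to the barrier at B3LYP/def2-SVP, gave the barrier at B3LYP-D3(BJ)/def2-SVP to within 0.8 kcal/mol: on a next step of the class computed alike allow for that much. This step's own sum, 22.3 kcal/mol, misses its barrier at B3LYP-D3(BJ)/def2-SVP by 0.1 kcal/mol: within the allowance; with nothing added the two barriers lie 0.7 kcal/mol apart; this step is one of the 58 steps counted. With the geometries unchanged, a better level, ωB97M-V/def2-TZVP, gives this step a barrier of 31.5 kcal/mol.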